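How much of the new ring bond is actually there when this molecule crosses the saddle point? Start from the drawing: `C[Si](C)(C)C[C-:6]([N+:2]#[C:8]C)[C:3](C)=[O:7]>>C[Si](C)(C)C[c:6]1[n:2][c:8](C)[o:7][c:3]1C`. The step drawn here, read from left to right, is a ring closure of a C-acyl nitrile ylide to an oxazole. Convention for these notes: charges are IAO charges and bond orders are Wiberg bond orders in the IAO basis, at B3LYP-D3(BJ)/def2-SVP.

Reading the left side: N2 carries the formal positive charge and C6 the formal negative one. N2 is triply bonded to C8, and C8 holds a methyl group. Besides N2, C6 holds two things: a methylene that leads to the trimethylsilyl group, and C3, the carbonyl carbon of an acetyl group, with O7 as its oxygen. The chain runs O7, C3, C6, N2, C8, so its two ends have to meet. The product is a five-membered ring.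

One bond forms, C8-O7, and no bond breaks. The rest of the drawing changes too: C3-O7 drops to a single bond, C6-C3 rises to a double bond, and C8-N2 drops to a double bond.

Questions for later me. How close are C8 and O7 at the saddle point? Has bonding between them begun, or is the change still mainly in the neighbouring bonds? Does charge move on these two atoms along the way? How high is the climb, and where does the step end?

Distance: the path passes through C8-O7 at 2.44 Å at the transition state and ends with C8-O7 at 1.36 Å at the product end of the path. In bonding terms, the new bond carries a bond order of 0.19 for C8-O7 at the transition state, and C8-O7 has covered 11% of the way to its product bond order. The three neighbouring bonds stand at a bond order of 1.15 for C6-C3, a bond order of 2.08 for C8-N2 and a bond order of 1.65 for C3-O7. This is an early transition state.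

Now the two ends of the new bond. On the carbon end there is a charge of 0.03 e on C8 at the reactant end of the path, then a charge of 0.12 e on C8 at the transition state. On the oxygen end there is a charge of -0.45 e on O7 at the reactant end of the path, then a charge of -0.46 e on O7 at the transition state.

Next, the climb itself. What follows is electronic energy at ωB97X-D/def2-SVP on geometries from B3LYP-D3(BJ)/def2-SVP in the gas phase wherever nothing else is named, with each barrier counted from the reactant at its lowest located minimum. Keeping the structures of the saddle point and of the minima on both sides as B3LYP-D3(BJ)/def2-SVP gave them, the barrier in electronic energy above the reactant at its lowest located minimum in the gas phase is 5.2 kcal/mol at B3LYP-D3(BJ)/def2-SVP, 5.4 kcal/mol at B3LYP/6-31G(d), 5.7 kcal/mol at M06-2X/6-311+G(d,p), 3.9 kcal/mol at ωB97M-V/def2-TZVP and 4.3 kcal/mol at ωB97X-D/def2-SVP.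

What does a continuum medium do to that height? Going from the gas phase to the SMD (solvation model based on density) continuum model of acetonitrile at B3LYP-D3(BJ)/def2-SVP, in electronic energy, moves the barrier, counted from the reactant at its lowest located minimum, by 0.7 kcal/mol, which counts as about the same. The other medium tried is toluene: going from the gas phase to the SMD (solvation model based on density) continuum model of toluene at B3LYP-D3(BJ)/def2-SVP, in electronic energy, moves the barrier, counted from the reactant at its lowest located minimum, by 0.6 kcal/mol, which counts as about the same.

Where does the step end? The ring closes with a -49.7 kcal/mol reaction energy in electronic energy between the separate, relaxed molecules of the two sides at ωB97X-D/def2-SVP//B3LYP-D3(BJ)/def2-SVP in the gas phase.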